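What happens when the azide on this pyridine closes up into a ring, and how high is the climb on the way?

Let us start from the drawing and take it slowly: `CC(=O)c1ccc(-c2ccc[c:6]([N:1]=[N+:9]=[N-:3])[n:5]2)cc1>>CC(=O)c1ccc(-c2ccc[c:6]3[n:1][n:9][n:3][n:5]23)cc1`. On the left, C6 is a carbon of the pyridine ring, and it carries the azide chain through N1. That chain runs N1, N9, N3, with the formal plus charge on N9 and the formal minus charge on N3. N5 is the ring nitrogen bonded directly to C6. The other ring neighbour of N5 is the carbon that holds a phenyl ring, and that phenyl ring has an acetyl group at its para position. On the right, the formal charges are gone, and the molecule has a five-membered ring fused to a six-membered one. Going round the new ring, you pass C6, N1, N9, N3 and N5. Compare the two drawings and you see that N5-N3 is the one bond that forms, and nothing breaks. C6-N1 and N9-N3 are present on both sides of the arrow, and the calculation counts them among the bonds that change.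

The step drawn here, read from left to right, is an azide-tetrazole ring closure.

Two conventions come in now, ahead of any height. For the energies, the level is B3LYP-D3(BJ)/def2-SVP in the gas phase and the energies are given in electronic energy, unless something else is named; a barrier is counted from the minimum at the reactant end of the path. For the bonds, the bond orders are of Wiberg's kind, in the IAO basis.

With those in hand, we can walk the path from the azide end. How many stages does it have? The path runs in one stage. Where does the transition state lie? The transition state lies at 50% of the stretch of the path in which the bonds change, and judged by how far the bond changes have come, the transition state is early.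

The bond to watch is N5-N3, the one that closes the ring. For these two atoms, at 50% of the stretch of the path in which the bonds change the electronic energy at B3LYP-D3(BJ)/def2-SVP in the gas phase is 20.9 kcal/mol above the minimum at the reactant end of the path, with N5-N3 at 1.96 Å (bond order 0.47). How high is the climb? The calculation gives a 20.9 kcal/mol barrier in electronic energy above the minimum at the reactant end of the path at B3LYP-D3(BJ)/def2-SVP in the gas phase. Beside it stands a 19.9 kcal/mol barrier in electronic energy above the minimum at the reactant end of the path at ωB97M-V/def2-TZVP//B3LYP-D3(BJ)/def2-SVP in the gas phase.

Where does the new ring bond reach the middle of its change? N5-N3 is half changed at 60% of the stretch of the path in which the bonds change.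

Stay with N5 and N3 and move on along the path: at 97% of the stretch of the path in which the bonds change the electronic energy at B3LYP-D3(BJ)/def2-SVP in the gas phase is 7.9 kcal/mol above the minimum at the reactant end of the path, with N5-N3 at 1.45 Å (bond order 1.09). At 97% of that stretch the path is not yet at its end: the energy there lies 4.5 kcal/mol above the minimum at the product end of the path. The calculation finds a 3.4 kcal/mol reaction energy in electronic energy between the minima at the two ends of the path at B3LYP-D3(BJ)/def2-SVP in the gas phase. B3LYP-D3(BJ)/def2-SVP puts this step's reaction energy too high: on the same geometries ωB97M-V/def2-TZVP gives -2.5 kcal/mol. In electronic energy the step is therefore downhill, not uphill.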